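Student: How high is the barrier of this step, and which of the many quoted numbers is the barrier?

Tutor: Begin with the drawing, `C[N-:6][N+:2]#[C:9]C(F)(F)F.CCC/[CH:3]=[CH:8]/C>>CCC[C@H:3]1[C:9](C(F)(F)F)=[N:2][N:6](C)[C@@H:8]1C`. C9 carries the trifluoromethyl group and N6 carries a methyl group. N2 stands between them, with the formal positive charge on N2 and the formal negative charge on N6. On the other partner, C3 carries a propyl group and C8 carries a methyl group. As drawn, from left to right, this step is a 1,3-dipolar cycloaddition of a nitrile imine to an alkene. Two bonds form, C9-C3 and N6-C8. In the same step C3-C8 drops to a single bond and N2-C9 drops from a triple to a double bond. At the transition state the reacting atoms form a ring of five atoms.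

The forecaster reasoned that the trifluoromethyl group would lower the frontier orbitals of the dipole. It reasoned that the alkene would be a weakly nucleophilic partner with alkyl groups on both reacting carbons. The forecaster concluded that these two effects would pull against each other in the barrier. The forecaster reasoned that two pi bonds would give way to two new sigma bonds. It expected the loss of charge separation in the dipole to add driving force. The forecaster expected an exothermic step.

To quote any figure we need a convention: unless the sentence names something else, read every energy as electronic energy at ωB97M-V/def2-TZVP on geometries from B3LYP-D3(BJ)/def2-SVP in the gas phase and every barrier as measured from the separated molecules. The calculation then gives a barrier of 6.7 kcal/mol in electronic energy above the separated molecules at ωB97M-V/def2-TZVP//B3LYP-D3(BJ)/def2-SVP in the gas phase. For the height of this climb, the blind forecast of 15.0 kcal/mol for the barrier in electronic energy above the separated molecules at ωB97M-V/def2-TZVP//B3LYP-D3(BJ)/def2-SVP in the gas phase turned out 8.3 kcal/mol too high.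

Now take the kinds of energy in turn. Next in line stands a barrier of 7.2 kcal/mol in electronic energy with zero-point energy above the separated molecules at ωB97M-V/def2-TZVP//B3LYP-D3(BJ)/def2-SVP in the gas phase. Enthalpy brings a barrier of 7.0 kcal/mol in enthalpy above the separated molecules at ωB97M-V/def2-TZVP//B3LYP-D3(BJ)/def2-SVP in the gas phase. Free energy comes with a barrier of 20.6 kcal/mol in free energy (harmonic, 1 atm) above the separated molecules at ωB97M-V/def2-TZVP//B3LYP-D3(BJ)/def2-SVP in the gas phase. The low-mode treatment brings a barrier of 21.2 kcal/mol in free energy (low modes after Grimme, 1 atm) above the separated molecules at ωB97M-V/def2-TZVP//B3LYP-D3(BJ)/def2-SVP in the gas phase.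

A standard state is the reference concentration at which each species is counted: for dissolved molecules that means unit molarity, and for a gas it means unit pressure. On the molar reference the calculation has a barrier of 18.7 kcal/mol in free energy (harmonic, 1 M) above the separated molecules at ωB97M-V/def2-TZVP//B3LYP-D3(BJ)/def2-SVP in the gas phase. The low-mode treatment on that reference yields a barrier of 19.3 kcal/mol in free energy (low modes after Grimme, 1 M) above the separated molecules at ωB97M-V/def2-TZVP//B3LYP-D3(BJ)/def2-SVP in the gas phase.

From where do we count? The calculation also shows a barrier of 11.0 kcal/mol in electronic energy above the complex of the two partners at ωB97M-V/def2-TZVP//B3LYP-D3(BJ)/def2-SVP in the gas phase. The free-energy counterpart is a barrier of 13.8 kcal/mol in free energy (harmonic, 1 M) above the complex of the two partners at ωB97M-V/def2-TZVP//B3LYP-D3(BJ)/def2-SVP in the gas phase.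

The gap between the two zeros deserves a figure of its own. Counted from the complex of the two partners the barrier in electronic energy at B3LYP-D3(BJ)/def2-SVP in the gas phase is 6.5 kcal/mol higher than counted from the separated molecules. One caution: in a basis of this size each partner borrows the other's basis functions once the two are close, which lowers the complex and the transition state by a few kcal/mol against the separated molecules (basis-set superposition).

Last comes where the step leads. The path ends with a -70.8 kcal/mol reaction energy in electronic energy between the minima at the two ends of the path at ωB97M-V/def2-TZVP//B3LYP-D3(BJ)/def2-SVP in the gas phase. The geometry method itself reports a -64.4 kcal/mol reaction energy in electronic energy between the minima at the two ends of the path at B3LYP-D3(BJ)/def2-SVP in the gas phase. The two sides as separate molecules show a -75.3 kcal/mol reaction energy in electronic energy between the separate, relaxed molecules of the two sides at ωB97M-V/def2-TZVP//B3LYP-D3(BJ)/def2-SVP in the gas phase. The blind forecast of -46.0 kcal/mol for the reaction energy in electronic energy between the separate, relaxed molecules of the two sides at ωB97M-V/def2-TZVP//B3LYP-D3(BJ)/def2-SVP in the gas phase turned out 29.3 kcal/mol too high.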